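`FC(F)(F)c1ccc(/[CH:4]=[CH:6]/[O:2][CH2:1][C:5]#[CH:7])cc1>>FC(F)(F)c1ccc([C@@H:4]([CH:7]=[C:5]=[CH2:1])[CH:6]=[O:2])cc1`

`CCOC(=O)/[CH:4]=[CH:6]/[O:2][CH2:1][C:5]#[CH:7]>>CCOC(=O)[C@H:4]([CH:7]=[C:5]=[CH2:1])[CH:6]=[O:2]`

Each of the two reactions drawn here, read from left to right, is a propargyl Claisen-type [3,3]-sigmatropic rearrangement to an allene.

In both the 4-(trifluoromethyl)phenyl member and the ethoxycarbonyl member, the reacting chain is the same. Oxygen O2 links a propargyl unit to an alkene, which makes each reactant an ether. The propargyl unit runs from the methylene carbon C1 through the alkyne carbon C5 to the terminal alkyne carbon C7. The alkene consists of C6, which carries O2, and C4. The two ends of the chain C4, C6, O2, C1, C5, C7 join: C4-C7 forms, and the middle bond O2-C1 breaks. These six atoms form a ring at the transition state. In the same step, C6-O2 rises to a double bond, C4-C6 drops to a single bond, C1-C5 rises to a double bond, and C5-C7 drops to a double bond. The one group that is changed stands directly on C4, an atom that gains a bond. In the 4-(trifluoromethyl)phenyl member, it is a benzene ring joined to C4 through one ring carbon, with a trifluoromethyl group on the opposite ring carbon. In the ethoxycarbonyl member, it is an ethyl ester joined to C4 through its carbonyl carbon. Each product is an aldehyde, with O2 on the carbonyl carbon C6, and also an allene, with C5 between C7 and the methylene carbon C1. C4 is a stereocentre in each product, carrying one hydrogen, the changed group, C6 and C7.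

The kind of energy and the level stay the same throughout: electronic energy, at B3LYP-D3(BJ)/def2-SVP; two barriers that lie 1.0 kcal/mol or less apart count as too close to call; the zero of both barriers is the reactant at its lowest located minimum; no structure is optimised anew in the solvent model: the geometries are the gas-phase ones.

The 4-(trifluoromethyl)phenyl member comes to a barrier of 27.1 kcal/mol in the gas phase, the ethoxycarbonyl member to one of 30.2 kcal/mol; the gap is 3.1 kcal/mol, and the lower barrier is the 4-(trifluoromethyl)phenyl member's.

In a conductor-like polarizable continuum model of acetonitrile the barrier is 28.1 kcal/mol for the 4-(trifluoromethyl)phenyl member and 30.6 kcal/mol for the ethoxycarbonyl member: the two lie 2.5 kcal/mol apart, and the 4-(trifluoromethyl)phenyl member has the lower barrier.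

From the gas phase to the conductor-like model of acetonitrile the 4-(trifluoromethyl)phenyl member's barrier moves by +1.0 kcal/mol and the ethoxycarbonyl member's by +0.4 kcal/mol: the gap (the ethoxycarbonyl member's barrier less the 4-(trifluoromethyl)phenyl member's) goes from +3.1 kcal/mol to +2.5 kcal/mol and so moves by 0.6 kcal/mol.

Across 79 counted pairs of 54 reactions in this class, a gap moves by 0.4 kcal/mol in the median where a barrier moves by 0.5 kcal/mol (sizes alone), and by 0.7 kcal/mol or less in eight pairs of ten; 64 of the pairs have a gap that is called in the gas phase: in the conductor-like model of acetonitrile the order is kept in 62 of these, turned round in none and too close to call in 2; this pair is one of those counted.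

With a further pair of the class in view, take the gap in the gas phase as the estimate of the gap in the conductor-like model of acetonitrile, usually to within 0.7 kcal/mol; against a gap's 0.4 kcal/mol, a barrier's own median move is 0.5 kcal/mol: more, but not twice as much; how true the continuum model is lies outside these numbers.

For this pair the gap's move is 0.6 kcal/mol: within the 0.7 kcal/mol of eight in ten; the order of the two holds, with the 4-(trifluoromethyl)phenyl member the lower in the gas phase as in the conductor-like model of acetonitrile.

How often such an estimate holds was counted on some computed cases of the class; for further cases it may hold less often.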